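The bonds to be made and broken are named by the labels in `COC(=O)[C:5]1([N+:7](=[O:2])[O-:4])CC[CH2:3]1>>COC(=O)[C:5]1=[CH:3]CC1.[N:7](=[O:2])[OH:4]`: H3-O4 forms, while H3-C3 and C5-N7 break. The step drawn here, read from left to right, is a five-centre loss of nitrous acid from a nitroalkane. The reactant `COC(=O)[C:5]1([N+:7](=[O:2])[O-:4])CC[CH2:3]1` is a cyclobutane with one quaternary ring carbon, C5. That carbon bears the nitro group through N7 and the methyl ester group through its carbonyl carbon. C3 is a ring methylene bonded directly to C5, and H3 is one of its two hydrogens. The hydrogen that moves and the nitro group that receives it therefore stand on neighbouring ring carbons. In the nitro group, N7 carries the formal positive charge and is double-bonded to O2; it is also singly bonded to O4, which carries the formal negative charge. As H3 leaves C3 and binds to O4, C3-C5 rises to a double bond. The ring of `COC(=O)[C:5]1=[CH:3]CC1` is a cyclobutene, with the ester group on C5 and one hydrogen on C3. The second product, `[O:2]=[N:7][OH:4]`, is nitrous acid, uncharged as drawn, with the former H3 on O4. One level throughout, B3LYP-D3(BJ)/def2-SVP, geometries and harmonic frequencies included; 298.15 K, an ideal gas at 1 atm; in this class one molecule passes through the saddle point; each barrier is taken from the reactant at its lowest located minimum. A free energy of activation holds more than the electronic barrier: the changes in zero-point energy and thermal enthalpy, and the entropy change times minus the temperature. This step's correction, -5.1 kcal/mol, is the barrier in free energy, 41.3 kcal/mol, less the electronic barrier, 46.4 kcal/mol. A lone molecule gives up neither its translation nor much of its rotation on the way up, so the entropy term stays small: -0.3 kcal/mol. In the 94 steps counted for this class the median correction is -5.3 kcal/mol, four in five from -6.4 kcal/mol to -4.5 kcal/mol; this step's correction lies inside that range. A margin of 1.1 kcal/mol around the electronic barrier less 5.3 kcal/mol took in at least four in five of these steps: keep it for a further step. What the median correction gives here, 41.1 kcal/mol, misses the computed 41.3 kcal/mol by 0.2 kcal/mol: inside the margin.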